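As drawn, `N#Cc1cccc([C:4]2=[C:2](Cl)[C:3](=[O:6])[C:1](=[O:8])[O:5]2)c1` and `[O:8]=[C:1]1[O:5][C:4](c2ccc(F)cc2)=[C:2](Cl)[C:3]1=[O:6]` are built on the same five-membered ring, closed by O5 between the carbonyl carbon C1 and the ring carbon C4. C2 bears the chlorine, C3 bears the carbonyl oxygen O6, and C4 bears an aryl group. The step is drawn in `N#Cc1cccc([C:4]2=[C:2](Cl)[C:3](=[O:6])[C:1](=[O:8])[O:5]2)c1>>N#Cc1cccc([C:4]([C:2](Cl)=[C:3]=[O:6])=[O:5])c1.[C-:1]#[O+:8]`: O5-C1 and C1-C3 break, and C1 leaves with O8 as carbon monoxide. In the open-chain fragment that remains, O5-C4 rises to a double bond, C3-C2 rises to a double bond and C2-C4 drops to a single bond, while in the carbon monoxide C1-O8 rises to a triple bond.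

The two members differ in the aryl group on C4 alone. The 3-cyanophenyl member has a cyano group meta to the ring carbon attached to C4, and the 4-fluorophenyl member has a fluorine para to that carbon. Each group stands on the aryl ring, out beyond the reacting atoms.

The forecaster pictured O5 pushing electron density into the ring as O5-C4 took on double-bond character. It reasoned that any drain on density from O5, C4 and C2 would make that push harder and raise the barrier. The forecaster thought that a meta cyano group would pull density out through the aryl ring and make O5 a poorer donor. The forecaster judged that a para fluorine would withdraw inductively but give density back to the ring carbon bearing C4, and that its net effect would be close to neutral. The forecaster concluded that the 4-fluorophenyl member would have the lower barrier and that transmission through conjugation alone would limit the gap.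

Unless something else is named, an energy here is an electronic energy at ωB97M-V/def2-TZVP on geometries from B3LYP-D3(BJ)/def2-SVP in the gas phase, and a barrier is counted from the reactant at its lowest located minimum. On the direction of the effect, the blind forecast that the 4-fluorophenyl member would have the lower barrier does not hold: the barrier in electronic energy above the reactant at its lowest located minimum at ωB97M-V/def2-TZVP//B3LYP-D3(BJ)/def2-SVP in the gas phase for the 3-cyanophenyl member, 31.9 kcal/mol, is lower than that for the 4-fluorophenyl member, 33.0 kcal/mol. The blind forecast of 1.5 kcal/mol for the gap by which the 4-fluorophenyl member would lie below the other, both barriers taken in electronic energy above the reactant at its lowest located minimum at ωB97M-V/def2-TZVP//B3LYP-D3(BJ)/def2-SVP in the gas phase, came out 2.6 kcal/mol too large.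

For the one change on the aryl ring, the calculation finds that the barrier in electronic energy above the reactant at its lowest located minimum at ωB97M-V/def2-TZVP//B3LYP-D3(BJ)/def2-SVP in the gas phase of the 3-cyanophenyl member lies 1.1 kcal/mol below that of the 4-fluorophenyl member.

The substituted ring stands on C4, and C4 is joined to O5. The next bond to ask about is O5-C1. Beside it stands C1-C3, the other bond that breaks at C1. Bond orders are Wiberg bond orders in the IAO basis and charges are IAO charges, at B3LYP-D3(BJ)/def2-SVP. Of these two bonds, O5-C1 is further along than C1-C3 at the transition state of the 3-cyanophenyl member. Turning to the other member, at the transition state of the 4-fluorophenyl member, C1-C3 is less advanced than O5-C1. The lengths of the two bonds and the charges on the atoms that they join come next: the two members are about the same in the O5-C1 distance, the C1-C3 distance, the charge on O5, the charge on C1 and the charge on C3, all at the transition state.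

As for the place of the saddle point on the path, the transition state is late in both members. The step ends in carbon monoxide and the open-chain fragment, and for that end point the computed comparison is that the reaction energy in electronic energy between the separate, relaxed molecules of the two sides at ωB97M-V/def2-TZVP//B3LYP-D3(BJ)/def2-SVP in the gas phase for the 4-fluorophenyl member, 20.5 kcal/mol, is higher than that for the 3-cyanophenyl member, 19.3 kcal/mol.

Finally, the barrier in electronic energy above the reactant at its lowest located minimum at B3LYP-D3(BJ)/def2-SVP in the gas phase for the 4-fluorophenyl member, 35.4 kcal/mol, is higher than that for the 3-cyanophenyl member, 34.1 kcal/mol.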